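`C[C:2]([CH:6]=[CH2:3])=[CH2:9].C/[N:1]=[CH:7]/C1OCCO1`

When I look at a set like this, I start with the one spot that changes: the group on C7, the imine carbon. Four groups are tried there: 1,3-dioxolan-2-yl, cyclopropyl, 4-pyridyl and ethyl. Everything else stays put, with the same diene and the same methyl group on N1.

Here is one case as drawn: `C[C:2]([CH:6]=[CH2:3])=[CH2:9].C/[N:1]=[CH:7]/C1OCCO1>>C[C:2]1=[CH:6][CH2:3][C@H:7](C2OCCO2)[N:1](C)[CH2:9]1`. The diene `[CH2:3]=[CH:6][C:2](=[CH2:9])C` meets the imine `C/[N:1]=[CH:7]/C1OCCO1`, and in every member two bonds form: C3-C7 and C9-N1. At the transition state the reacting atoms form a ring of six atoms. On the way to the product, C7-N1 drops to a single bond, C3-C6 drops to a single bond, C2-C9 drops to a single bond, and C6-C2 rises to a double bond. The product `C[C:2]1=[CH:6][CH2:3][C@H:7](C2OCCO2)[N:1](C)[CH2:9]1` is a six-membered ring with N1 in it, and C2 keeps its methyl group.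

The change sits right at a reacting atom. Each group hangs directly on C7, the carbon that picks up the new bond to C3 and is also bonded to N1. The other three imines are `C/[N:1]=[CH:7]/C1CC1`, `C/[N:1]=[CH:7]/c1ccncc1` and `CC/[CH:7]=[N:1]/C`. As drawn, the four fall into two pairs. The 1,3-dioxolan-2-yl and 4-pyridyl groups carry atoms other than carbon. In the 1,3-dioxolan-2-yl group, a five-membered ring, the carbon bonded to C7 stands between two oxygens. In the 4-pyridyl group, a six-membered ring, a ring nitrogen stands opposite the carbon bonded to C7. The cyclopropyl and ethyl groups hold only carbon and hydrogen, one a three-membered ring, the other an open chain.

Two questions, then. How high is the barrier for each group? Which other quantity changes along with it?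

Energies come in here. The setting, unless another is named: electronic energy, ωB97M-V/def2-TZVP//B3LYP-D3(BJ)/def2-SVP, the gas phase, with a barrier measured from the separated molecules. Each member's transition state is the endo one; the exo paths are not compared here. For the four imines, in rising order of the barrier in electronic energy above the separated molecules at ωB97M-V/def2-TZVP//B3LYP-D3(BJ)/def2-SVP in the gas phase: the 1,3-dioxolan-2-yl member, 26.1 kcal/mol, and the 4-pyridyl member, 26.1 kcal/mol, about the same; the ethyl member, 29.2 kcal/mol, and the cyclopropyl member, 30.0 kcal/mol, about the same. Over the four groups the calculation gives a range of 3.9 kcal/mol between the lowest and the highest value of the barrier in electronic energy above the separated molecules at ωB97M-V/def2-TZVP//B3LYP-D3(BJ)/def2-SVP in the gas phase in the series.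

Now the reaction energies: what does the ring closure pay back from one group to the next? In rising order of the reaction energy in electronic energy between the separate, relaxed molecules of the two sides at ωB97M-V/def2-TZVP//B3LYP-D3(BJ)/def2-SVP in the gas phase: the 1,3-dioxolan-2-yl member, -35.1 kcal/mol; the 4-pyridyl member, -33.3 kcal/mol, and the cyclopropyl member, -33.0 kcal/mol, and the ethyl member, -32.3 kcal/mol, about the same.

A second candidate is a distance at the transition state. C3-C7 is the new bond at the carbon that carries the group. In rising order of the length of C3-C7 at the transition state: the 1,3-dioxolan-2-yl member, 2.11 Å; the ethyl member, 2.20 Å, and the cyclopropyl member, 2.22 Å, about the same; the 4-pyridyl member, 2.29 Å. Does that distance go along with the barrier? Among the four members, in two of the four pairs that differ in both, the lower barrier in electronic energy above the separated molecules at ωB97M-V/def2-TZVP//B3LYP-D3(BJ)/def2-SVP in the gas phase goes with the shorter C3-C7 distance at the transition state, in the other two with the longer: the two do not go one way together.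

Next, the two new bonds side by side. Bond orders are Wiberg bond orders in the IAO basis, at B3LYP-D3(BJ)/def2-SVP. How evenly do C3-C7 and C9-N1 change across the four? In rising order of the synchronicity at the transition state: the 4-pyridyl member, 0.81; the cyclopropyl member, 0.92, and the 1,3-dioxolan-2-yl member, 0.93, and the ethyl member, 0.96, about the same.

How far has each bond come in each member? Start with the two groups that carry oxygen or nitrogen. C3-C7 has made 43% of its change in bond order at the transition state of the 1,3-dioxolan-2-yl member, while C9-N1 has made 37% of its change in bond order. C3-C7 has made 33% of its change in bond order at the transition state of the 4-pyridyl member, and C9-N1 has made 49% of its change in bond order. Then the two groups of carbon and hydrogen. C3-C7 has made 37% of its change in bond order at the transition state of the cyclopropyl member, and C9-N1 has made 44% of its change in bond order. C9-N1 and C3-C7 are about equally far along at the transition state of the ethyl member, and on average the two forming bonds stand at 39% of their change in bond order at the transition state of the ethyl member.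

One thing is left to place: where each transition state stands on the path. The transition state of the 1,3-dioxolan-2-yl member is early, and the transition state of the ethyl member is early. The transition state of the cyclopropyl member is central, and the transition state of the 4-pyridyl member is central.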